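On seeing `COC(=O)C[N-:4]/[N+:5](C)=[N:8]/C.C[CH:7]=[CH2:6]>>COC(=O)C[N:4]1[N:5](C)[N:8](C)[C@H:7](C)[CH2:6]1`, the forecaster thought of the two ends of the nitrogen chain and of the two alkene carbons that would have to meet them.

The step drawn here, read from left to right, is a 1,3-dipolar cycloaddition of an azimine to an alkene.

Partner A is `C/[N:8]=[N+:5](\C)[N-:4]CC(=O)OC`, which bears N4, N5 and N8, and partner B is `[CH2:6]=[CH:7]C`, which bears C6 and C7.

What can be read off the drawing before anything is computed? N4 carries the formal negative charge and the methylene group of the ester arm. N5 carries the formal positive charge and a methyl group, and N8 carries a second methyl group. C6 is the bare methylene end of the alkene, and C7 bears its methyl group. The new bonds are N8-C7 and N4-C6, and they close a ring of five atoms. The drawn double bonds N8-N5 and C7-C6 each drop to a single bond.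

What has to be settled before any length can be guessed? One would have to say which ends attract each other most. The forecaster reasoned that N4 would be the more nucleophilic end of the dipole. It reasoned that C6 would be the more accessible end of the alkene and slightly the more electron-poor, though the second point is probably mistaken, as the methyl group on C7 tends to make C6 the more electron-rich end. The forecaster expected N4-C6 to form at the shorter distance. It expected N8-C7 to stay longer because that bond would join the substituted carbon.

And how high should the climb be? The forecaster reasoned that partner B would offer scant orbital help. It expected a barrier above the one that an electron-poor alkene would need.

Where on the path should the saddle point lie? The forecaster reasoned that the step would release a great deal of energy. It concluded that the transition state would lie early, with both new bonds still long.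

Each of these claims needs its own number, and the geometry comes first. Is the structure in question a genuine saddle point, and does its motion belong to this ring closure? The optimised structure has a single imaginary frequency of 347i cm-1. Of the stretching of the two forming bonds in the imaginary mode, N8-C7 makes up 51%.

What, then, are the two distances? The calculation locates an N8-C7 distance of 2.13 Å at the transition state.

The forecast of 2.38 Å for N8-C7 came out 0.25 Å too long.

The second new bond comes in with an N4-C6 distance of 2.12 Å.

The forecast of 2.18 Å for N4-C6 came out 0.06 Å too long, which counts as a hit.

Set side by side, N8-C7 at the transition state, 2.13 Å, and N4-C6, 2.12 Å, are about the same. What do these distances have to be measured against? The closed ring ends the path with an N8-C7 distance of 1.48 Å at the product end of the path and an N4-C6 distance of 1.46 Å.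

Energy is the next thing to settle, and its terms have to be fixed before any value means anything. Unless something else is named, an energy here is an electronic energy at PBE0-D3(BJ)/def2-TZVP on geometries from B3LYP-D3(BJ)/def2-SVP in the gas phase, and a barrier is counted from the complex of the two partners. What does the whole step deliver? Between its two ends the calculation reports a -31.9 kcal/mol reaction energy in electronic energy between the minima at the two ends of the path at PBE0-D3(BJ)/def2-TZVP//B3LYP-D3(BJ)/def2-SVP in the gas phase.

How high is the saddle point, and how much does that answer hang on the method? On the geometries optimised at B3LYP-D3(BJ)/def2-SVP, the saddle point's and those of the minima on both sides, the barrier in electronic energy above the complex of the two partners in the gas phase comes to 13.5 kcal/mol at B3LYP-D3(BJ)/def2-SVP, 16.2 kcal/mol at B3LYP-D3(BJ)/def2-TZVP, 13.9 kcal/mol at M06-2X/6-31G(d), 16.9 kcal/mol at M06-2X/def2-TZVP and 14.2 kcal/mol at PBE0-D3(BJ)/def2-TZVP.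

The blind forecast of 17.5 kcal/mol for the barrier in electronic energy above the complex of the two partners at PBE0-D3(BJ)/def2-TZVP//B3LYP-D3(BJ)/def2-SVP in the gas phase came out 3.3 kcal/mol too high.

What goes into that climb? Each molecule has to be bent into its saddle-point shape, and here the electronic distortion energy of partner A at B3LYP-D3(BJ)/def2-SVP in the gas phase, 23.5 kcal/mol, is larger than that of partner B, 8.5 kcal/mol. What comes back from the contact of the two bent molecules? The answer is an electronic interaction energy of -12.3 kcal/mol between the two distorted partners at the transition state at B3LYP-D3(BJ)/def2-SVP in the gas phase.

One question remains, the place of the saddle point on the path, and it needs a measure of bonding that a distance alone cannot supply. Bond orders are Wiberg bond orders in the IAO basis and charges are IAO charges, at B3LYP-D3(BJ)/def2-SVP. What do the new bonds amount to at that point? The calculation assigns a bond order of 0.37 for N8-C7 at the transition state and a bond order of 0.38 for N4-C6. And the bonds that were drawn in the starting molecules? Here the values are a bond order of 1.29 for N8-N5, a bond order of 1.26 for N5-N4 and a bond order of 1.50 for C7-C6.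

Does the path pass through any intermediate stage? Along the path the bonds change in one stage, and along the path N4-C6 and N8-C7 change together. The calculation also reports a synchronicity of 0.99 at the transition state. N8-C7 has covered 38% of the way to its product bond order at the transition state, and N4-C6 has covered 39% of the way to its product bond order. On average the two forming bonds stand at 39% of their change in bond order.

The blind forecast that the transition state would be early holds: this is an early transition state.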